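`O=[S@:1]1[O:6][CH2:4][CH:9]=[CH:8][C@@H:3]1c1ccc(Cl)cc1>>O=[S:1]=[O:6].Clc1ccc(/[CH:3]=[CH:8]/[CH:9]=[CH2:4])cc1` is the 4-chlorophenyl member and `COC[C@@H:3]1[CH:8]=[CH:9][CH2:4][O:6][S@:1]1=O>>COC/[CH:3]=[CH:8]/[CH:9]=[CH2:4].O=[S:1]=[O:6]` the methoxymethyl member. As drawn, from left to right, either reaction is a retro-hetero-Diels-Alder loss of sulfur dioxide from a sultine to a diene.

In both members the reactant is a six-membered ring of S1, O6, C4, C9, C8 and C3, in that sequence around the ring. S1 is a sulfur bonded to O6 and to C3, and it carries an exocyclic oxygen. C4 is a methylene, C8 and C9 are joined by the ring's one carbon-carbon double bond, and C3 is a ring carbon with one hydrogen and one substituent. Two ring bonds break, C3-S1 and C4-O6. No bond forms between atoms that are apart in the ring. C3-C8 rises to a double bond, C9-C4 rises to a double bond, and C8-C9 drops to a single bond. O6-S1 rises to a double bond. The one group that is changed stands directly on C3, an atom that loses its bond to sulfur: a 4-chlorophenyl group in the 4-chlorophenyl member, a methoxymethyl group in the methoxymethyl member. The chlorine sits on the aromatic ring at the position opposite C3, and the methoxy oxygen is one carbon away from C3. Each member gives sulfur dioxide, made of S1, O6 and the exocyclic oxygen, and an open-chain diene with the chain C3, C8, C9, C4, which ends in a methylene at C4 and carries the changed group at C3.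

The kind of energy and the medium stay the same throughout: electronic energy, in the gas phase; each structure is the one optimised at B3LYP-D3(BJ)/def2-SVP, whatever the level of its energy; a gap is called only where it is larger than 1.0 kcal/mol; a barrier means, for both members, the height above the reactant at its lowest located minimum. The 4-chlorophenyl member's barrier stands at 17.7 kcal/mol and the methoxymethyl member's at 20.7 kcal/mol at B3LYP-D3(BJ)/def2-SVP: the 4-chlorophenyl member has the lower barrier, by 3.0 kcal/mol. The barriers at ωB97M-V/def2-TZVP are 26.0 kcal/mol for the 4-chlorophenyl member and 25.9 kcal/mol for the methoxymethyl member, a gap of 0.1 kcal/mol: too close to call. The change from B3LYP-D3(BJ)/def2-SVP to ωB97M-V/def2-TZVP moves the 4-chlorophenyl member's barrier by +8.3 kcal/mol and the methoxymethyl member's by +5.2 kcal/mol; taken as the methoxymethyl member's barrier less the 4-chlorophenyl member's, the gap is +3.0 kcal/mol at B3LYP-D3(BJ)/def2-SVP and -0.1 kcal/mol at ωB97M-V/def2-TZVP, a move of 3.1 kcal/mol. Over 240 counted pairs, made of 221 reactions of this class, a barrier's move has a median size of 5.6 kcal/mol, a gap's move one of 0.4 kcal/mol, and eight of ten gaps move by no more than 1.2 kcal/mol; the order that is called at B3LYP-D3(BJ)/def2-SVP, in 117 pairs, stands at ωB97M-V/def2-TZVP in 87, is turned round in 1 and is too close to call in 29; this pair is among those counted. As for a further pair of this class, the gap at B3LYP-D3(BJ)/def2-SVP stands for the gap at ωB97M-V/def2-TZVP, give or take 1.2 kcal/mol in eight cases of ten; a barrier by itself moves by 5.6 kcal/mol in the median, at least twice as far as a gap (0.4 kcal/mol); what is counted is what the change of level does to a pair's gap, not the error of either level. For this pair the gap's move is 3.1 kcal/mol: beyond the 1.2 kcal/mol that covers eight cases of ten; the 4-chlorophenyl member has the lower barrier at B3LYP-D3(BJ)/def2-SVP; at ωB97M-V/def2-TZVP the two are too close to call.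

How often such an estimate holds was counted on some computed cases of the class; for further cases it may hold less often.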